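Student: How close can one come to the transition state of this rearrangement from the drawn structures alone, and where does such an estimate land against the calculation?

Let us begin with what the forecaster could see. It had the reactant `[H]/N=[C:2](/N)[O:3]/[C:7](N)=[NH+:6]\[CH2-:8]` and the product `[H]/N=[C:2](/N)[CH2:8][NH:6][C:7](N)=[O:3]`, the list of bonds that change, the method and the medium. It had no energy, no geometry and no bond order from any calculation. Everything it said had to come from the drawings.

Read those drawings yourself. C8 is a methylene carbon with a formal negative charge, and it is joined to N6, which carries the formal positive charge. N6 is double-bonded to C7, C7 carries O3, and O3 is joined to C2, a carbon that also bears an imine nitrogen and an amino group. In the product C2 sits on C8. So C8-C2 forms and C2-O3 breaks. O3 stays on C7, where C7-O3 rises to a double bond, and N6-C7 drops to a single bond. The formal charges are gone in the product. The five atoms C8, N6, C7, O3 and C2 make up the ring of the transition state.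

Now the reasoning toward the guesses. The forecaster reasoned that the loss of charge separation should make the step strongly exothermic. It reasoned that the charged carbon would be a strong nucleophile placed next to its target. The forecaster thought that the two nitrogens on C2 would weaken this carbon as an electrophile, and that this should keep the barrier from vanishing. It also expected the departure of O3 to be helped by C7 as the carbonyl group develops. From the expected release of energy the forecaster inferred a transition state near the reactant, so the new bond should still be long and the breaking bond should be only somewhat stretched.

Then the calculation, starting with the geometry of the saddle point. It is a proper one, with a single imaginary frequency of 337i cm-1, and the path runs in one stage. For the new carbon-carbon bond the calculation gives C8-C2 measuring 2.55 Å at the transition state. On this length, the forecast of 2.20 Å for C8-C2 is 0.35 Å shorter than the calculated value. For scale, the finished bond appears as C8-C2 measuring 1.53 Å at the product end of the path.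

The next bond to ask about is the carbon-oxygen bond. The calculation gives C2-O3 measuring 1.42 Å at the reactant end of the path, and then C2-O3 measuring 1.49 Å at the transition state. On this length, the forecast of 1.65 Å for C2-O3 is 0.16 Å longer than the calculated value.

Which of these two distances carries the motion across the saddle point? In the calculated mode, C8-C2 makes up 92% of the stretching of the two forming and breaking bonds in the imaginary mode, while C2-O3 makes up 8% of the stretching of the two forming and breaking bonds in the imaginary mode.

To ask how far the bonding has changed we need a convention: charges are IAO charges and bond orders are Wiberg bond orders in the IAO basis, at B3LYP-D3(BJ)/def2-SVP. The calculation then finds C8-C2 with a bond order of 0.16 at the transition state and C2-O3 with a bond order of 0.77. Expressed as progress, C8-C2 has made 16% of its change in bond order, and C2-O3 has made 14% of its change in bond order. The two bonds that only shift their order appear as C7-O3 with a bond order of 1.16 and N6-C7 with a bond order of 1.42. As an average, the two forming and breaking bonds have made 15% of their change in bond order on average. On the position of the saddle point along the path, the blind forecast that the transition state would be early holds: this is an early transition state.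

The charges can be followed over the same stretch. On the attacking carbon the calculation gives a charge of -0.53 e on C8 at the reactant end of the path and a charge of -0.58 e on C8 at the transition state. On the carbon it attacks there is a charge of 0.42 e on C2 at the reactant end of the path and a charge of 0.43 e on C2 at the transition state.

Only now the energies, and again a convention comes with them: unless something else is named, an energy here is an electronic energy at ωB97M-V/def2-TZVP on geometries from B3LYP-D3(BJ)/def2-SVP in the gas phase, and a barrier is counted from the minimum at the reactant end of the path. Across the whole step the calculation gives a reaction energy of -75.3 kcal/mol in electronic energy between the minima at the two ends of the path at ωB97M-V/def2-TZVP//B3LYP-D3(BJ)/def2-SVP in the gas phase. For the climb out of the reactant it gives a barrier in electronic energy above the minimum at the reactant end of the path at ωB97M-V/def2-TZVP//B3LYP-D3(BJ)/def2-SVP in the gas phase that comes to 9.4 kcal/mol. On the height of the barrier, the blind forecast of 14.0 kcal/mol for the barrier in electronic energy above the minimum at the reactant end of the path at ωB97M-V/def2-TZVP//B3LYP-D3(BJ)/def2-SVP in the gas phase lies 4.6 kcal/mol over the calculated value.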